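The reacting carbons of `C[O:3][CH:4](N)[CH:6](C)[OH:9]>>C[O:3][CH:6](C)[CH:4](N)[OH:9]` are direct neighbours: C4 carries one hydrogen, an amino group and the oxygen O3, whose other partner is a methyl group, while C6 carries one hydrogen, a methyl group and the hydroxyl oxygen O9. In this step two carbon-oxygen bonds form and two carbon-oxygen bonds break; the steps of its class, steps that start from one molecule, taken from two public data sets and computed anew, all share this pattern of bonds between the same elements. Of a structure only the changing bonds, and which of them have an atom in common, decide on membership; 9 non-hydrogen atoms is the largest member's size. The reactant is a neutral open chain in which every bond is single. C4 is the centre with two heteroatoms, nitrogen and O3, and C6 has one, O9. O3 is an ether oxygen with two carbon partners; O9 bears a hydrogen and one carbon. Each carbon is a stereocentre as drawn, with four different substituents, and the drawing gives no configuration at either. In this one step C4-O3 breaks and C6-O9 breaks. At the saddle point the reacting atoms form a ring of four atoms: C4, O3, C6 and O9. The product is an isomer of the reactant with C6-O3 and C4-O9 as its new bonds: C4 now bears the amino group and a hydroxyl group, and C6 bears the methyl group and a methoxy group. Both barriers are electronic energies in the gas phase, counted from the minimum at the reactant end of the path, on geometries from B3LYP-D3(BJ)/def2-SVP. At B3LYP/def2-SVP this step's barrier is 77.5 kcal/mol, at B3LYP-D3(BJ)/def2-SVP 77.3 kcal/mol: a move by -0.2 kcal/mol. The 127 steps of its class computed alike show -0.3 kcal/mol in the median for that change, eight of ten between -0.6 kcal/mol and 0.0 kcal/mol: this step lies inside that span. In the median the class hardly moves, by -0.3 kcal/mol: what matters is the allowance; what carries over to a next step computed alike is the barrier at B3LYP/def2-SVP plus the class's median, with an allowance of 0.3 kcal/mol, as an estimate of the barrier at B3LYP-D3(BJ)/def2-SVP: the sum lay that near in eight of ten or more of the steps counted. Taken as it is, this step's barrier at B3LYP/def2-SVP misses the one at B3LYP-D3(BJ)/def2-SVP by 0.2 kcal/mol; with the median added it reads 77.2 kcal/mol and misses by 0.1 kcal/mol: within the allowance. This step is one of the 127 steps counted.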